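In `CC(C)=CCc1c2oc(C(C)C)cc(=O)c2c(O)c[c:2]1[O-:5].C[CH2:8][Br:9]>>CC(C)=CCc1c2oc(C(C)C)cc(=O)c2c(O)c[c:2]1[O:5][CH2:8]C.[Br-:9]`, the oxygen O5 carries the formal negative charge and sits on the ring carbon C2; one ring neighbour of C2 bears hydrogen, and the other bears a side chain with a carbon-carbon double bond. The ring of the substrate also carries a hydroxyl group and is fused to a six-membered ring that holds a ring oxygen, a ketone carbonyl and an isopropyl group. In the bromoethane, C8 carries a methyl group and Br9. Between the two sides, O5-C8 forms and C8-Br9 breaks, and bromide appears among the products. The step drawn here, read from left to right, is a displacement of halide from an alkyl halide by an aryloxide. How high is the barrier of this step? Does the one saddle point have one barrier, or several numbers according to the kind of energy? What does the standard state do to the number? For the answers, here the level is OrbMol v2 in the gas phase, energies are told in electronic energy and a barrier is measured from the separated molecules, save where something else is named. OrbMol v2, a neural network potential taught on ωB97M-V/def2-TZVPD results, gave the structures and energies; only one starting conformer was followed. The saddle point of this step carries a barrier of 6.5 kcal/mol in electronic energy. The treatment of low modes after Grimme gives each vibration an entropy between that of a harmonic oscillator and that of a free rotor, the softer the vibration, the closer to the rotor, while zero-point energy and enthalpy stay harmonic. Taken in free energy, the same saddle point carries a barrier of 19.6 kcal/mol in free energy (low modes after Grimme, 1 atm). Going from electronic energy to free energy (low modes after Grimme, 1 atm) raises the barrier by 13.1 kcal/mol. The standard state enters as well: the same saddle point then carries a barrier of 17.7 kcal/mol in free energy (low modes after Grimme, 1 M). Going from electronic energy to free energy (low modes after Grimme, 1 M) raises the barrier by 11.2 kcal/mol.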